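Bonds to make in `[CH2:1]=[O+:9][O-:6].O=C1CCC[CH:4]=[C:8]1Cl>>O=C1CCC[C@@H:4]2[CH2:1][O:9][O:6][C@:8]12Cl`: C1-C4 and O6-C8. C1-O9 drops to a single bond, and C4-C8 drops to a single bond.

The step drawn here, read from left to right, is a 1,3-dipolar cycloaddition of a carbonyl oxide to an alkene.

Left side: `[CH2:1]=[O+:9][O-:6]`, a carbonyl oxide with a methylene end. C1 is that methylene carbon, with two hydrogens, double-bonded to O9; O9 carries the formal plus charge and O6, the terminal oxygen, the formal minus. Other partner: `O=C1CCC[CH:4]=[C:8]1Cl`, the alkene. Its ring is a six-membered ketone ring. C4 and C8 are the alkene carbons. C4 carries one hydrogen and a ring methylene group. C8 carries the chlorine and is bonded directly to the carbonyl carbon.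

Right side: one neutral molecule, `O=C1CCC[C@@H:4]2[CH2:1][O:9][O:6][C@:8]12Cl`. It is bicyclic: a five-membered ring with two neighbouring oxygens, fused to the six-membered ketone ring. The two rings share C4-C8. C1 now stands between C4 and O9 as a ring methylene, and C8 carries O6, the chlorine, C4 and the carbonyl carbon. Both formal charges are gone on this side. C4 and C8 are stereocentres, each drawn with a defined configuration.

Reaction energies are differences between the separate, relaxed molecules of the two sides; the energies are electronic, in the gas phase; both levels are run on one set of geometries, from B3LYP-D3(BJ)/def2-SVP. This step's reaction energy reads -64.0 kcal/mol at B3LYP-D3(BJ)/def2-SVP and -67.0 kcal/mol at ωB97M-V/def2-TZVP: a shift of -3.0 kcal/mol. For this class (241 counted steps), the shift has its median at -4.2 kcal/mol; -5.1 kcal/mol to -3.0 kcal/mol holds eight of ten; among those counted, this step lies at the upper end of that span. On a further step of the class, the class's rule gives that step's reaction energy at ωB97M-V/def2-TZVP as the one at B3LYP-D3(BJ)/def2-SVP less 4.2 kcal/mol, allowing 1.2 kcal/mol, as far as that span reaches from the median; it is the shift's spread that the margin measures: how near either level comes to the true value is another matter. Worked on this step, -64.0 kcal/mol less 4.2 kcal/mol makes -68.2 kcal/mol, where ωB97M-V/def2-TZVP gives -67.0 kcal/mol; the two values lie 1.2 kcal/mol apart, inside the margin.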